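`c1ccc([C:9]2(c3ccccn3)[N:5]=[N:2][CH2:4][S:1]2)nc1`

C9 carries two pyridyl groups, each joined through the ring carbon next to the pyridine nitrogen, and is also bonded to S1 and N5; C4 carries two hydrogens and is bonded to S1 and N2. The reaction as drawn is `c1ccc([C:9]2(c3ccccn3)[N:5]=[N:2][CH2:4][S:1]2)nc1>>c1ccc([C-:9](c2ccccn2)[S+:1]=[CH2:4])nc1.[N:5]#[N:2]`. The step drawn here, read from left to right, is a loss of dinitrogen from a 2,5-dihydro-1,3,4-thiadiazole to a reactive thiocarbonyl ylide, which goes on to a thiirane in the Barton-Kellogg olefination.

The left side holds one molecule, `c1ccc([C:9]2(c3ccccn3)[N:5]=[N:2][CH2:4][S:1]2)nc1`, with a five-membered ring made up of S1, C4, N2, N5 and C9. N2-N5 is the ring's nitrogen-nitrogen double bond, and S1, the ring's one sulfur, links the two carbons C4 and C9. The right side holds two molecules. One is `[CH2:4]=[S+:1][C-:9](c1ccccn1)c1ccccn1`, an open chain of C4, S1 and C9 with the two pyridyl groups at its C9 end. The other is dinitrogen, `[N:5]#[N:2]`, made up of N2 and N5. C4-N2 breaks, and N5-C9 breaks. These are the two bonds that are gone, and they are the ones that tie the nitrogen pair to the two carbons. No new bond joins atoms that were apart on the left, since each bond on the right links partners already bonded in the ring. C4-S1 rises to a double bond. N2-N5 is drawn as a triple bond on the right. The reactant is drawn with no formal charges. On the right, S1 bears a formal positive charge and the adjacent C9 a formal negative charge, while dinitrogen is drawn neutral.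

A reaction energy is the difference between the separate, relaxed molecules of the two sides; only the level of the energy changes: the geometries are those of B3LYP-D3(BJ)/def2-SVP; the comparison is of electronic energies in the gas phase. The reaction energy of this step is 0.9 kcal/mol at B3LYP-D3(BJ)/def2-SVP, -7.7 kcal/mol at B3LYP-D3(BJ)/def2-TZVP; the shift is -8.6 kcal/mol; the two levels give the reaction energy opposite signs. Among the 31 steps counted for this class, the shift has its median at -9.8 kcal/mol; -10.9 kcal/mol to -8.9 kcal/mol holds eight of ten; among those counted, this step lies over that span. As to a further step of the class, the class's rule gives its reaction energy at B3LYP-D3(BJ)/def2-TZVP as the one at B3LYP-D3(BJ)/def2-SVP less 9.8 kcal/mol, usually to within 1.1 kcal/mol, that span's farthest reach from its median; the margin is on the shift between the two levels alone, not on how accurate either level is. Applied to this step, the rule turns 0.9 kcal/mol into -8.9 kcal/mol (less 9.8 kcal/mol); the value computed at B3LYP-D3(BJ)/def2-TZVP is -7.7 kcal/mol; the difference, 1.2 kcal/mol, is outside the margin.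

How often such an estimate holds was counted on some computed cases of the class; for further cases it may hold less often.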